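Start with the groups on the reacting atoms, and keep the step in front of you: `COC(=O)[C@@:7]12[C@@H]([Se]C)C[C@@H:4]([CH:8]=[CH:9]1)[O:5][C:6]2=O>>COC(=O)[C:7]1=[CH:9][CH:8]=[CH:4]C[C@@H]1[Se]C.O=[C:6]=[O:5]`. The step drawn here, read from left to right, is a retro-Diels-Alder loss of carbon dioxide from the bicyclic adduct of a 2-pyrone and an alkene. What does C7 carry? C7 is a bridgehead carbon with four bonds to carbon: one to the carbon of the methyl ester group, one to C6, one to the alkene carbon C9, and one to a ring carbon that bears a methylseleno group and a hydrogen. And the other bridgehead? C4 holds a hydrogen, a methylene group, the alkene carbon C8 and O5. Three bridges of two atoms each run between C7 and C4: C9 and C8, joined by their double bond; C6 and O5, with C6 a carbonyl carbon; and the selenium-bearing carbon with the methylene group. Which bonds change? C7-C6 breaks and C4-O5 breaks, which sets free `O=[C:6]=[O:5]`, and in that molecule O5-C6 rises to a double bond. The other product is `COC(=O)[C:7]1=[CH:9][CH:8]=[CH:4]C[C@@H]1[Se]C`, a ring of six carbons. In it, C7-C9 rises to a double bond, C8-C4 rises to a double bond, and C9-C8 drops to a single bond. C7 now bears the methyl ester group and a double bond to C9, while C4 bears its hydrogen, the methylene group and a double bond to C8. Both barriers are electronic energies in the gas phase, counted from the reactant at its lowest located minimum, on geometries from B3LYP-D3(BJ)/def2-SVP. From M06-2X/def2-TZVP to ωB97M-V/def2-TZVP this step's barrier goes from 35.9 kcal/mol to 35.6 kcal/mol: by -0.3 kcal/mol. Over 244 steps of the class, computed alike, that change has a median of -0.5 kcal/mol; its middle eight tenths run from -0.7 kcal/mol to -0.2 kcal/mol: this step lies inside that span. For a next step computed alike expect the barrier at ωB97M-V/def2-TZVP within 0.3 kcal/mol of its barrier at M06-2X/def2-TZVP plus the class's median: eight of ten or more of the counted steps lay inside. This step's own barriers, 35.9 kcal/mol at M06-2X/def2-TZVP and 35.6 kcal/mol at ωB97M-V/def2-TZVP, differ by 0.3 kcal/mol; with the median added the sum reads 35.4 kcal/mol and misses by 0.2 kcal/mol: within the allowance. The 244 steps counted include this step.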